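How far along its path does the saddle point of this step lie, and how does that stand among the steps of its class?

The groups at the reacting atoms can be read straight off the drawing. In `C=[N+]([O-])C1CC1` the nitrogen carries a cyclopropyl group, a three-membered carbon ring. The carbon double-bonded to that nitrogen bears two hydrogens and no other group, and the oxygen on the same nitrogen bears no group at all. In `C/C=N/C` the carbon of the double bond carries one methyl group and one hydrogen, and the nitrogen carries one methyl group. With the labels in place, the whole step reads `C1CC1[N+:2](=[CH2:4])[O-:1].C/[CH:7]=[N:3]/C>>C[C@@H:7]1[O:1][N:2](C2CC2)[CH2:4][N:3]1C`. The step drawn here, read from left to right, is a 1,3-dipolar cycloaddition of a nitrone to an imine.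

On the left, N2 is the middle atom of the chain O1, N2, C4. It carries the formal positive charge, O1 carries the formal negative charge, and the double bond runs from N2 to C4. The cyclopropyl group therefore sits directly on the middle atom, next to both O1 and C4 and bonded to neither. C4 is a methylene end. In the second molecule, the double bond joins C7 to N3, and each of these two atoms bears its methyl group.

Two bonds form: C4-N3 is a new bond, and O1-C7 is a new bond. C4-N2 drops to a single bond, and N3-C7 drops to a single bond. N2-O1 is drawn as a single bond on both sides of the arrow. The cyclopropyl ring and both methyl groups stay as they are.

The product `C[C@@H:7]1[O:1][N:2](C2CC2)[CH2:4][N:3]1C` bears no formal charges. Its saturated five-membered ring runs O1, N2, C4, N3, C7 and back to O1. In that ring N2 keeps the cyclopropyl group and N3 keeps its methyl group. C7 now has four neighbours, namely O1, N3, its methyl group and its hydrogen, and it is drawn as a stereocentre. C4 lies between N2 and N3 and keeps its two hydrogens.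

At the saddle point the reacting atoms form a ring of five atoms, and the shape is exo.

Energies are electronic, at B3LYP-D3(BJ)/def2-SVP in the gas phase, counted from the complex of the two partners; how far a bond has come means the share made of its change in Wiberg bond order between the path's two ends. The barrier comes to 14.8 kcal/mol, the reaction energy to -11.3 kcal/mol. The saddle point has C4-N3 at 1.92 Å (bond order 0.47) and O1-C7 at 2.18 Å (bond order 0.30). On the mean the two forming bonds have come 39% of their way at the saddle point; the 39 steps of its class computed alike show a median of 44%, eight of ten between 39% and 47%: this step lies at the lower edge of that span, within a point of its end. Cut in two at their median reaction energy, -12.6 kcal/mol, these steps part so: the more downhill half has its saddle points at a median of 43%, the other half at 46%: in this class the bonds have come less far at the saddle points of the more downhill steps; this step is of the less downhill half. Its class beside two others computed alike, in the order of their median reaction energies; each gives that median and the median of how far the bonds have come at the saddle points: 248 steps of the kind a 1,3-dipolar cycloaddition of a diazo compound to an alkyne: -44.2 kcal/mol, 26%; this step's own class, 39 steps: -12.6 kcal/mol, 44%; 30 steps of the kind a four-centre elimination of a hydrogen halide: +14.2 kcal/mol, 50%. Eight of ten or more of the steps of this step's class keep within 5 points of its median; allow for as much on a next step of the class; less far the more downhill that next step is.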